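What can I read off this step from its structures alone, and how far does its barrier depend on the way it is computed?

Look first at which groups sit on the reacting atoms in the reaction as drawn: `C[C:2](Cl)=[C:1]=O.C1[CH:7]=[CH:3]1>>C[C@@:2]1(Cl)[C:1](=O)[C@@H:7]2C[C@H:3]12`.

As drawn, from left to right, this step is a [2+2] cycloaddition of a ketene with an alkene to a cyclobutanone.

Take the ketene, `C[C:2](Cl)=[C:1]=O`, one atom at a time. C2 carries a methyl group and a chlorine atom, and a double bond joins it to C1. C1 has two neighbours, C2 and the oxygen atom, and it bears no hydrogen. The chlorine and the methyl group therefore sit on one reacting carbon, and the oxygen sits on the other.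

The alkene, `C1[CH:7]=[CH:3]1`, is cyclopropene. C7 and C3 are the two carbons of its double bond, and each of them bears one hydrogen. A methylene carbon without a label stands next to both of them and closes a three-membered ring. As drawn, C7 and C3 bear the same groups.

Now for the bonds, taking each in turn. C2-C3 forms, joining the carbon with the chlorine and the methyl group to one alkene carbon. C1-C7 forms, joining the carbon with the oxygen to the other alkene carbon. C2-C1 drops to a single bond, and C7-C3 drops to a single bond. The double bond between C1 and its oxygen stands on both sides of the drawing.

New in the product, `C[C@@:2]1(Cl)[C:1](=O)[C@@H:7]2C[C@@H:3]21`, is a four-membered ring of C2, C1, C7 and C3, which shares the C7-C3 bond with the three-membered ring. C2 now bears four different groups, and the drawing specifies the configuration at C2, C7 and C3.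

The geometries come from B3LYP-D3(BJ)/def2-SVP; the barriers, electronic energies in the gas phase, count from the separated molecules.

Between B3LYP-D3(BJ)/def2-SVP and B3LYP-D3(BJ)/def2-TZVP this step's barrier moves by +2.1 kcal/mol: from 9.2 kcal/mol to 11.3 kcal/mol.

Its class, 87 steps computed alike, has a median of +2.9 kcal/mol for that change, with eight of ten from +2.0 kcal/mol to +4.0 kcal/mol: this step lies inside that span.

In eight of ten or more of these steps the class's median, added to the barrier at B3LYP-D3(BJ)/def2-SVP, gave the barrier at B3LYP-D3(BJ)/def2-TZVP to within 1.1 kcal/mol: on a next step of the class computed alike allow for that much.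

For this step the sum is 12.1 kcal/mol and the barrier at B3LYP-D3(BJ)/def2-TZVP 11.3 kcal/mol: 0.8 kcal/mol apart, within the allowance; without the median added the miss is 2.1 kcal/mol; this step is one of the 87 steps counted.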